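Which bonds have to be made and broken, atom by atom, in `C[Si](C)(C)C[B@@H-:8](C)[N+:4](C)=[CH2:1]>>C[Si](C)(C)C[B:8](C)[N:4](C)[CH3:1]`?

The step drawn here, read from left to right, is a hydride shift from boron to carbon in the Lewis adduct of a borane and an imine. The step starts from the Lewis adduct of the borane and the imine, and the B-N bond stays; the saddle point and the path are computed here for that adduct alone, in the gas phase.

H8-C1 is the bond to be made, and B8-H8 is the bond to be broken. C1-N4, drawn double in the reactant, drops to a single bond.

What sits at boron in the reactant? B8 bears four groups: H8, a methyl group, a trimethylsilylmethyl group and N4. B8 is a stereocentre as drawn and carries a formal negative charge.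

What sits at nitrogen and at the carbon that receives H8? N4 bears a methyl group, B8 and the methylene carbon C1, and it carries a formal positive charge. C1 bears two hydrogens and N4.

What is new in the product? A new methyl group stands on N4, made of C1 with its two hydrogens and the former H8. N4 and B8 bear no formal charge, and B8 now has three neighbours.

The two barriers are taken from the reactant at its lowest located minimum; one level serves throughout, B3LYP-D3(BJ)/def2-SVP in the gas phase, for geometries and harmonic frequencies too; in this class one molecule passes through the saddle point. No vibration is ever at rest; what all of them keep at absolute zero is the zero-point energy, and its change enters the barrier. For this step the calculation gives 27.9 kcal/mol in electronic energy and 26.4 kcal/mol with zero-point energy: its correction is -1.5 kcal/mol. The corrections of 108 counted steps of the class have a median of -1.4 kcal/mol; four fifths lie from -1.7 kcal/mol to -0.9 kcal/mol; the step told here lies inside that range. To estimate a further step of this class, take 1.4 kcal/mol off its electronic barrier and expect to be within 0.5 kcal/mol, as for at least four in five counted steps. 27.9 kcal/mol less 1.4 kcal/mol leaves 26.5 kcal/mol; computed: 26.4 kcal/mol; the gap, 0.1 kcal/mol, lies inside the margin.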